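`O=[C:5]=[CH:3]F.C[Si](C)(C)CC[CH:2]=[O:9]`

Two new bonds have to be made: C3-C2 and C5-O9. Two existing bonds change their order as drawn: C3-C5 drops to a single bond, and C2-O9 drops to a single bond. Nothing is severed outright, and every atom of both starting molecules ends up in one product.

The partners are `O=[C:5]=[CH:3]F` and `C[Si](C)(C)CC[CH:2]=[O:9]`. In the ketene, C5 is the central carbon, with one double bond to its oxygen and another to C3, and C3 carries the fluorine and one hydrogen. In the aldehyde, C2 is the carbonyl carbon and O9 its oxygen, and C2 carries a chain of two methylene groups that ends at the trimethylsilyl group.

Each product is a lactone with a ring of four atoms. Walking round that ring, one passes C2, C3, C5 and O9 and returns to C2. C5 keeps its outer oxygen as the lactone carbonyl. The fluorine stands on C3 and the silyl chain on C2, and each of these two neighbouring ring carbons bears four different groups.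

What, then, is the fork? The list of changing bonds is the same for both paths, and they go by the name of the ring they close. One is the trans lactone path, to `C[Si](C)(C)CC[C@@H]1OC(=O)[C@H]1F`, and the other is the cis lactone path, to `C[Si](C)(C)CC[C@H]1OC(=O)[C@H]1F`. For the trans lactone path, the whole step with its labels is `O=[C:5]=[CH:3]F.C[Si](C)(C)CC[CH:2]=[O:9]>>C[Si](C)(C)CC[C@H:2]1[C@H:3](F)[C:5](=O)[O:9]1`.

Three things are open. What do the new bonds look like at each transition state? How high is the barrier on each path? And where do the two transition states differ?

Start with the trans lactone path, where C3 meets C2 and C5 meets O9 in the same step. Its optimised saddle point has 2.47 Å for C3-C2 and 1.76 Å for C5-O9 at the transition state of the trans lactone path. The cis lactone path brings the same two pairs of atoms into contact, and its saddle point has 2.41 Å for C3-C2 and 1.81 Å for C5-O9 at the transition state of the cis lactone path.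

How far have the bond changes come at these two points? Bond orders give the measure here, and bond orders are Wiberg bond orders in the IAO basis, at B3LYP-D3(BJ)/def2-SVP. As for where the saddle points stand along the way, the transition state is early in both paths. Set side by side, the two paths are about the same in the share of its change in bond order that C3-C2 has made and the share of its change in bond order that C5-O9 has made, all at the transition state.

Now the energies: the level is ωB97M-V/def2-TZVP//B3LYP-D3(BJ)/def2-SVP in the gas phase and the energies are given in electronic energy, unless something else is named; a barrier is counted from the separated molecules. The two lactones differ only in configuration, and their end points are the natural place to begin. The reaction energy in electronic energy between the separate, relaxed molecules of the two sides at ωB97M-V/def2-TZVP//B3LYP-D3(BJ)/def2-SVP in the gas phase on the cis lactone path, -46.7 kcal/mol, and that on the trans lactone path, -46.5 kcal/mol, are about the same.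

How high is each barrier from the common start? Going from the cis lactone path to the trans lactone path lowers the barrier in electronic energy above the separated molecules at ωB97M-V/def2-TZVP//B3LYP-D3(BJ)/def2-SVP in the gas phase by 1.3 kcal/mol, from 11.5 kcal/mol to 10.2 kcal/mol. With both barriers in hand, the trans lactone path is favoured over the cis lactone path, of the paths computed.

What sets the two saddle points apart in their geometry? The two new bonds are the place to look, one at a time. Take the contact between C3 and C2: C3-C2 at the transition state of the cis lactone path, 2.41 Å, is shorter than that bond at the transition state of the trans lactone path, 2.47 Å. At the contact between C5 and O9, C5-O9 at the transition state of the trans lactone path, 1.76 Å, is shorter than that bond at the transition state of the cis lactone path, 1.81 Å.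

And the barriers from the method behind the optimised structures? The barrier in electronic energy above the separated molecules at B3LYP-D3(BJ)/def2-SVP in the gas phase on the trans lactone path, 7.1 kcal/mol, is lower than that on the cis lactone path, 8.5 kcal/mol.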